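`C[C@@H:6]([CH3:7])[O:3][C:9](C(F)(F)F)=[O:4]`

The forecaster in this case saw the structures, the bonds that change, the level and the medium. What it could not see was any energy, length, bond order or charge from the calculation. It was asked for a barrier, for the two distances to H7 at the transition state and for the look of that transition state. The step as drawn is `C[C@@H:6]([CH3:7])[O:3][C:9](C(F)(F)F)=[O:4]>>C[CH:6]=[CH2:7].FC(F)(F)[C:9](=[O:3])[OH:4]`.

As drawn, from left to right, this step is an ester pyrolysis (syn elimination of an acid from a carboxylic or carbonic ester).

In the drawn ester, C6 carries a methyl group and C7, and O3 links C6 to C9. C9 bears the trifluoromethyl group and the carbonyl oxygen O4, and H7 is one of the hydrogens on C7. H7-O4 forms, H7-C7 breaks and C6-O3 breaks. C7-C6 rises to a double bond, O3-C9 rises to a double bond and C9-O4 drops to a single bond. The atoms H7, C7, C6, O3, C9 and O4 make up the ring of six atoms at the transition state.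

The forecaster reasoned that the trifluoromethyl group would make O4 a poorer base for H7. It reasoned that the same group would make the departing carboxylate a much better leaving group. The forecaster judged that the second effect would outweigh the first. The forecaster thought that the methyl group on C6 would stabilise positive character developing there. The leaving group and the methyl group were both expected to bring the barrier down. The hydrogen was expected to stand roughly midway between C7 and O4. The forecaster reasoned that H7-O4 would be slightly shorter than H7-C7 because transfer to the electronegative oxygen should be advanced. The forecaster inferred a central transition state from roughly balanced bond orders in the ring and a reaction expected to cost energy.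

For the energies, energies are given in electronic energy at ωB97M-V/def2-TZVP//B3LYP-D3(BJ)/def2-SVP in the gas phase, unless something else is named, and a barrier is counted from the minimum at the reactant end of the path. The ester faces a barrier in electronic energy above the minimum at the reactant end of the path at ωB97M-V/def2-TZVP//B3LYP-D3(BJ)/def2-SVP in the gas phase that comes to 45.0 kcal/mol. The blind forecast of 44.0 kcal/mol for the barrier in electronic energy above the minimum at the reactant end of the path at ωB97M-V/def2-TZVP//B3LYP-D3(BJ)/def2-SVP in the gas phase came out 1.0 kcal/mol too low, which counts as a hit. Across the whole step the calculation has a reaction energy in electronic energy between the minima at the two ends of the path at ωB97M-V/def2-TZVP//B3LYP-D3(BJ)/def2-SVP in the gas phase that comes to 14.1 kcal/mol.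

The transition state has a single imaginary frequency of 990i cm-1, and the path runs in one stage. The motion at the top of the climb can be divided among the reacting bonds. H7-O4 makes up 54% of the stretching of the three forming and breaking bonds in the imaginary mode, and H7-C7 makes up 44% of the stretching of the three forming and breaking bonds in the imaginary mode. C6-O3 makes up 2% of the stretching of the three forming and breaking bonds in the imaginary mode.

The distances come next, beginning with the carbon that gives up H7. On this carbon side the computed structures have H7-C7 at 1.10 Å at the reactant end of the path and H7-C7 at 1.27 Å at the transition state. The forecast of 1.35 Å for H7-C7 came out 0.08 Å too long, which counts as a hit. For the oxygen side the corresponding pair is H7-O4 at 0.99 Å at the product end of the path and H7-O4 at 1.37 Å at the transition state. The forecast of 1.25 Å for H7-O4 came out 0.12 Å too short. The third reacting bond stands at C6-O3 at 1.46 Å at the reactant end of the path and C6-O3 at 2.17 Å at the transition state.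

Distances leave open how far each bond has come, and the electronic description takes up that question. Here the charges are IAO charges and the bond orders are of Wiberg's kind, in the IAO basis, at B3LYP-D3(BJ)/def2-SVP. The transition state carries an H7-O4 bond order of 0.31 at the transition state, an H7-C7 bond order of 0.52 and a C6-O3 bond order of 0.25. Elsewhere in the ring the calculation has a C7-C6 bond order of 1.36, an O3-C9 bond order of 1.51 and a C9-O4 bond order of 1.44.

Charges offer a further view of the atoms in motion. For the migrating hydrogen the path shows H7 with a charge of 0.15 e at the reactant end of the path and H7 with a charge of 0.27 e at the transition state. For the oxygen bound to C6 in the ester, the pair is O3 with a charge of -0.33 e at the reactant end of the path and O3 with a charge of -0.49 e at the transition state.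

The last question is the look of the transition state, taken bond by bond. H7-O4 has made 40% of its change in bond order, H7-C7 has made 48% of its change in bond order, and C6-O3 has made 72% of its change in bond order. At the transition state, C6-O3 is further along than H7-C7, and C6-O3 is further along than H7-O4 at the transition state. On average the three forming and breaking bonds stand at 53% of their change in bond order at the transition state, with a synchronicity of 0.83 at the transition state. The blind forecast that the transition state would be central holds: the transition state is central.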